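What can we say about this barrier before anything is computed for this molecule? Let us put the structures on the board and read them. The reactant is `C#C[C@H](N)C#N`, and with labels on the reacting atoms it is `C#C[C@@H:2](C#N)[NH2:3]`. The carbon C2 carries four things: an ethynyl group, a cyano group, the hydrogen H2 and the amino nitrogen N3. The product is `C#C[C-:2](C#N)[NH3+:3]`. The carbon skeleton is drawn the same on both sides. What moves is H2. C2-H2 breaks, and N3-H2 forms. In the drawing of the product, C2 bears a formal negative charge and N3 a formal positive one, on neighbouring atoms. C2 and N3 are bonded to one another, so the hydrogen passes between two adjacent atoms, and the reacting atoms C2, N3 and H2 form a ring of three atoms at the transition state.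

We have nothing yet for this molecule itself, but we do have relatives of it. What makes them relatives, and how many of them are counted?

What makes these reactions one class: N3-H2 forms, and C2-H2 breaks; one reactant molecule; the data set of Grambow, Pattanaik and Green, computed anew at B3LYP-D3(BJ)/def2-SVP. Nothing else is shared by rule. The numbers of the class are counted over 52 of the reactions of this class from the data set of Grambow, Pattanaik and Green that we have computed anew, drawn by lot, each with a path of our own that joins its two ends.

We begin with geometry. How far does the hydrogen stand from its two partners at the saddle points of these relatives? Across them we find a median N3-H2 length of 1.18 Å at the transition states of the class and a median C2-H2 length of 1.39 Å. For the bond to carbon we also write down a 10th-percentile C2-H2 length of 1.35 Å. Now we carry these lengths over to our own case. For the bond to nitrogen, the class card's estimate of 1.18 Å for N3-H2 at the transition state, made without this reaction, came out 0.01 Å too short. For the bond to carbon, the class card's estimate of 1.39 Å for C2-H2 at the transition state, made without this reaction, came out 0.03 Å too long. The optimised saddle point of our molecule itself has 1.19 Å for N3-H2 and 1.36 Å for C2-H2 at the transition state. As for where it stands on the path, the saddle point is central.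

Now we turn to the energies, and we fix the convention before we write a number: what follows is electronic energy at ωB97M-V/def2-TZVP on geometries from B3LYP-D3(BJ)/def2-SVP in the gas phase wherever nothing else is named, with each barrier counted from the minimum at the reactant end of the path. How high do the relatives stand? The anchor is a median barrier of the class of 69.9 kcal/mol in electronic energy above the minimum at the reactant end of the path. Toward the bottom of the spread we note a 10th-percentile barrier of the class of 63.2 kcal/mol. What does the card say for our molecule, and how does that compare with the calculation? Here the class card's estimate of 70.0 kcal/mol for the barrier in electronic energy above the minimum at the reactant end of the path at ωB97M-V/def2-TZVP//B3LYP-D3(BJ)/def2-SVP in the gas phase, made without this reaction, came out 6.1 kcal/mol too high. How good is such a transfer over the counted reactions? The test of leaving members out gives a mean absolute error of 6.9 kcal/mol for the card's own estimate of the barrier in electronic energy (the median of the other members), each member left out in turn, and for 13% of the members the left-out estimate lies within two kcal/mol of the calculated barrier. We finish with the two computed energies of our own reaction. For the hydrogen shift from C2 to N3 the calculation finds a barrier of 63.9 kcal/mol in electronic energy above the minimum at the reactant end of the path at ωB97M-V/def2-TZVP//B3LYP-D3(BJ)/def2-SVP in the gas phase. Between reactant and charge-separated product it yields a reaction energy of 33.9 kcal/mol in electronic energy between the minima at the two ends of the path at ωB97M-V/def2-TZVP//B3LYP-D3(BJ)/def2-SVP in the gas phase.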